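How do the chair and the boat transition states compare when this sulfide rearranges?

Let us begin with what is drawn: `CO[Si](OC)(OC)[C:5]([S:8][CH2:3][CH:6]=[CH2:7])=[CH2:9]`. Sulfur S8 bridges two carbons. On one side stands the allyl chain: the methylene C3 is bound to S8, then comes C6, and C6 carries a double bond to the end carbon C7. On the other side stands C5, which has a double bond to the methylene end C9. C5 also carries the trimethoxysilyl group, the one large substituent in the molecule. Besides the chain, only hydrogens sit on C3, C6, C7 and C9.

Here is the whole change, with the same labels: `CO[Si](OC)(OC)[C:5]([S:8][CH2:3][CH:6]=[CH2:7])=[CH2:9]>>CO[Si](OC)(OC)[C:5](=[S:8])[CH2:9][CH2:7][CH:6]=[CH2:3]`. The bond C9-C7 forms and S8-C3 breaks. C5-S8 rises to a double bond, and so does C3-C6. C9-C5 and C6-C7 each drop to a single bond.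

Both paths make and break these very bonds, and both end at `[CH2:3]=[CH:6][CH2:7][CH2:9][C:5](=[S:8])[Si](OC)(OC)OC`. They differ by name. The six reacting atoms, C9, C5, S8, C3, C6 and C7, lie roughly as in the chair form of cyclohexane on one path and as in its boat form on the other.

From the structures alone, the forecaster reasoned that the boat would hold the two halves of the ring eclipsed over one another. It thought that the chair would let those halves stagger. The silyl group on C5 was thought to project outward in both shapes and to add almost nothing to the split. The forecaster argued that the long carbon-sulfur bonds would loosen the ring and would shrink the preference for the chair. The forecaster expected that the chair path would have the lower barrier, and it guessed a figure for the gap.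

The level is ωB97M-V/def2-TZVP//B3LYP-D3(BJ)/def2-SVP in the gas phase, the energies are given in electronic energy and a barrier is counted from the reactant at its lowest located minimum, unless something else is named. Now the two barriers: the blind forecast that the chair path would have the lower barrier holds: the barrier in electronic energy above the reactant at its lowest located minimum at ωB97M-V/def2-TZVP//B3LYP-D3(BJ)/def2-SVP in the gas phase on the boat path, 32.4 kcal/mol, is higher than that on the chair path, 23.9 kcal/mol. The blind forecast of 3.5 kcal/mol for the gap by which the chair path would lie below the other, both barriers taken in electronic energy above the reactant at its lowest located minimum at ωB97M-V/def2-TZVP//B3LYP-D3(BJ)/def2-SVP in the gas phase, came out 5.0 kcal/mol too small.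

The chair path is favoured over the boat path, of the paths computed, and the barrier in electronic energy above the reactant at its lowest located minimum at ωB97M-V/def2-TZVP//B3LYP-D3(BJ)/def2-SVP in the gas phase of the boat path lies 8.5 kcal/mol above that of the chair path. A second pair of barriers stands beside these: the barrier in electronic energy above the reactant at its lowest located minimum at B3LYP-D3(BJ)/def2-SVP in the gas phase on the boat path, 24.9 kcal/mol, is higher than that on the chair path, 18.0 kcal/mol. The product side comes next. The reaction energy in electronic energy between the reactant and the product, each at its lowest located minimum at ωB97M-V/def2-TZVP//B3LYP-D3(BJ)/def2-SVP in the gas phase on the chair path, -1.9 kcal/mol, and that on the boat path, -1.3 kcal/mol, are about the same.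

Now look at the two saddle points themselves, one bond at a time. On the forming bond, C9-C7 at the boat transition state, 2.18 Å, is longer than that bond at the chair transition state, 2.11 Å. On the breaking bond, S8-C3 at the boat transition state, 2.46 Å, is longer than that bond at the chair transition state, 2.35 Å.

How far have the bonds come at these points? The bond orders are of Wiberg's kind, in the IAO basis, at B3LYP-D3(BJ)/def2-SVP. The mean share of their change in bond order that the two forming and breaking bonds have made at the chair transition state, 48%, and that at the boat transition state, 51%, are about the same, and the transition state is central in both paths.

How evenly do the two bonds move? The synchronicity at the boat transition state, 0.81, is smaller than that at the chair transition state, 0.92. At the boat transition state, C9-C7 is less advanced than S8-C3.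

Does the S8-C3 distance at the transition state go along with the barrier here?

In this pair the lower barrier in electronic energy above the reactant at its lowest located minimum at ωB97M-V/def2-TZVP//B3LYP-D3(BJ)/def2-SVP in the gas phase goes with the shorter S8-C3 distance at the transition state.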